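On seeing the two structures, the forecaster thought of nitrous oxide as a very reluctant reaction partner. The drawing shows `[N-:6]=[N+:3]=[O:7].Fc1ccccc1[C:9]#[CH:2]>>Fc1ccccc1-[c:9]1[o:7][n:3][n:6][cH:2]1`.

The step drawn here, read from left to right, is a 1,3-dipolar cycloaddition of nitrous oxide to an alkyne.

Partner A is `[N-:6]=[N+:3]=[O:7]`, which bears N3, N6 and O7, and partner B is `[CH:2]#[C:9]c1ccccc1F`, which bears C2 and C9. In partner A, N3 stands between N6 and O7. In partner B, the triple bond joins C2 to C9, with the fluorinated benzene ring on C9 and hydrogen on C2. O7-C9 and N6-C2 are the new bonds, and they close a five-membered ring.

What might such a step cost? The forecaster reasoned that the pi system of partner A would be strongly stabilised. Bending that linear molecule should also take considerable energy. The forecaster concluded that the barrier would be clearly raised and yet stay within reach.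

How long should the two new bonds be at the transition state? The forecaster reasoned, probably mistakenly, that N6 would be the nucleophilic end of partner A, a role that in nitrous oxide usually falls to the oxygen. C2 should be the accessible and electrophilic end of partner B, and O7 should meet the aryl-bearing C9. It expected N6-C2 to be the shorter of the two partial bonds, while O7-C9 would stay the longer.

Where on the path should the transition state lie? The forecaster argued that a step releasing energy should have no late transition state. It pictured two partial bonds still some way from complete and a moderately bent partner A. The forecaster concluded that the transition state would be central.

How high is the climb, then? The level is ωB97M-V/def2-TZVP//B3LYP-D3(BJ)/def2-SVP in the gas phase, the energies are given in electronic energy with zero-point energy and a barrier is counted from the separated molecules, unless something else is named. Across the whole step, the balance is a reaction energy that comes to -43.4 kcal/mol between the separate, relaxed molecules of the two sides, in electronic energy with zero-point energy at ωB97M-V/def2-TZVP//B3LYP-D3(BJ)/def2-SVP in the gas phase. The way up from the two molecules is a 29.7 kcal/mol barrier above the separated molecules, in electronic energy with zero-point energy at ωB97M-V/def2-TZVP//B3LYP-D3(BJ)/def2-SVP in the gas phase. The blind forecast of 27.0 kcal/mol for the barrier in electronic energy with zero-point energy above the separated molecules at ωB97M-V/def2-TZVP//B3LYP-D3(BJ)/def2-SVP in the gas phase proved 2.7 kcal/mol too low.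

What does the saddle point look like? The optimised structure has a single imaginary frequency of 509i cm-1. Its nitrogen-carbon contact comes first in this account, with N6-C2 at 1.95 Å at the transition state. The forecast of 2.15 Å for N6-C2 proved 0.20 Å too long. The oxygen-carbon contact stands at O7-C9 at 2.26 Å. The forecast of 2.35 Å for O7-C9 proved 0.09 Å too long, which counts as a hit. In the imaginary mode itself, of the stretching of the two forming bonds in the imaginary mode, N6-C2 makes up 72%. The closed ring has O7-C9 at 1.33 Å at the product end of the path and N6-C2 at 1.37 Å.

Which pair of frontier orbitals lies closer in energy? The gap from the HOMO of partner A to the LUMO of partner B at B3LYP-D3(BJ)/def2-SVP, 8.1 eV, is larger than the gap from the HOMO of partner B to the LUMO of partner A at B3LYP-D3(BJ)/def2-SVP, 6.2 eV.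

What happens to the electrons at the top of the climb? By bond order is meant the Wiberg bond order in the IAO basis, by charge the IAO charge, at B3LYP-D3(BJ)/def2-SVP. Between the two molecules, partner B has given up 0.10 e of charge at the transition state, and partner A has taken up 0.10 e of charge at the transition state.

How far have the bonds come by then? The calculation finds an N6-C2 bond order of 0.42 at the transition state and an O7-C9 bond order of 0.23. Among the bonds already present, the same structure has an O7-N3 bond order of 1.45, an N3-N6 bond order of 2.09 and a C9-C2 bond order of 2.43. N6-C2 has covered 33% of the way to its product bond order, and O7-C9 has covered 19% of the way to its product bond order. The two forming bonds have made 26% of their change in bond order on average.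

The blind forecast that the transition state would be central does not hold: the transition state is early.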